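How high is the barrier of the step `COC(=O)c1ccc(/[C:4](=[N:2]\C)[N:3]=[N+:6]=[N-:7])cc1>>COC(=O)c1ccc(-[c:4]2[n:2](C)[n:7][n:6][n:3]2)cc1`, and what does that number mean? N2 carries a methyl group and is double-bonded to C4. C4 also carries the aryl ring, which has an ester group in the para position. The azide chain N3, N6, N7 is attached to C4 through N3, with a formal positive charge on N6 and a formal negative charge on N7. The atoms that must meet are N2 and N7, and N2-N7 forms as the one new bond. The product holds a five-membered ring of one carbon and four nitrogens.

The step drawn here, read from left to right, is an azide-tetrazole ring closure.

From these structures one would expect the price of the step to be the bending of the azide chain and the approach of N2 to N7. The forecaster thought that the six-electron cyclic array at the saddle point would keep that price in check. The forecaster expected density drawn from C4 by the para ester to ease the saddle point slightly. It also expected the same withdrawal to favour the tetrazole, but that premise is mistaken, as electron withdrawal generally shifts this equilibrium towards the open azide. The forecaster concluded that the new ring would repay more than the closure would spend. Some of that gain should be lost with the delocalization of the azide.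

Now to the height of the saddle point. What follows is electronic energy at ωB97M-V/def2-TZVP on geometries from B3LYP-D3(BJ)/def2-SVP in the gas phase wherever nothing else is named, with each barrier counted from the reactant at its lowest located minimum. The calculation finds a barrier of 13.9 kcal/mol in electronic energy above the reactant at its lowest located minimum at ωB97M-V/def2-TZVP//B3LYP-D3(BJ)/def2-SVP in the gas phase. The blind forecast of 18.0 kcal/mol for the barrier in electronic energy above the reactant at its lowest located minimum at ωB97M-V/def2-TZVP//B3LYP-D3(BJ)/def2-SVP in the gas phase lies 4.1 kcal/mol over the calculated value.

Zero-point energy is the vibrational energy that a molecule keeps even at absolute zero. With this term included, the step shows a barrier of 13.4 kcal/mol in electronic energy with zero-point energy above the reactant at its lowest located minimum at ωB97M-V/def2-TZVP//B3LYP-D3(BJ)/def2-SVP in the gas phase. Enthalpy comes next, with a barrier of 12.9 kcal/mol in enthalpy above the reactant at its lowest located minimum at ωB97M-V/def2-TZVP//B3LYP-D3(BJ)/def2-SVP in the gas phase. Free energy brings a barrier of 14.2 kcal/mol in free energy (harmonic, 1 atm) above the reactant at its lowest located minimum at ωB97M-V/def2-TZVP//B3LYP-D3(BJ)/def2-SVP in the gas phase. Going from electronic energy to free energy (harmonic, 1 atm) at B3LYP-D3(BJ)/def2-SVP in the gas phase moves the barrier, counted from the reactant at its lowest located minimum, by 0.4 kcal/mol, which counts as about the same. A separate treatment of the low modes gives a barrier of 14.0 kcal/mol in free energy (low modes after Grimme, 1 atm) above the reactant at its lowest located minimum at ωB97M-V/def2-TZVP//B3LYP-D3(BJ)/def2-SVP in the gas phase. The standard state is the remaining choice, and here the step has a barrier of 14.2 kcal/mol in free energy (harmonic, 1 M) above the reactant at its lowest located minimum at ωB97M-V/def2-TZVP//B3LYP-D3(BJ)/def2-SVP in the gas phase. With both choices made, the calculation arrives at a barrier of 14.0 kcal/mol in free energy (low modes after Grimme, 1 M) above the reactant at its lowest located minimum at ωB97M-V/def2-TZVP//B3LYP-D3(BJ)/def2-SVP in the gas phase.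

One molecule reacts here, and the count still has a second starting point to name. From the minimum at the end of the path, the calculation has a barrier of 13.9 kcal/mol in electronic energy above the minimum at the reactant end of the path at ωB97M-V/def2-TZVP//B3LYP-D3(BJ)/def2-SVP in the gas phase.

The step leads to the tetrazole `COC(=O)c1ccc(-c2nnnn2C)cc1`. The path has a -23.4 kcal/mol reaction energy in electronic energy between the minima at the two ends of the path at ωB97M-V/def2-TZVP//B3LYP-D3(BJ)/def2-SVP in the gas phase. The molecules show a -23.4 kcal/mol reaction energy in electronic energy between the separate, relaxed molecules of the two sides at ωB97M-V/def2-TZVP//B3LYP-D3(BJ)/def2-SVP in the gas phase. The geometry method gives a -18.1 kcal/mol reaction energy in electronic energy between the minima at the two ends of the path at B3LYP-D3(BJ)/def2-SVP in the gas phase. The blind forecast of -14.0 kcal/mol for the reaction energy in electronic energy between the separate, relaxed molecules of the two sides at ωB97M-V/def2-TZVP//B3LYP-D3(BJ)/def2-SVP in the gas phase lies 9.4 kcal/mol over the calculated value.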